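In `C[CH:7]([OH:5])[NH:2][CH:8]=O` the carbon C7 carries a methyl group, a hydrogen, the hydroxyl oxygen O5 and the nitrogen N2. N2 in turn bears one hydrogen and the formyl carbon C8, which holds its own hydrogen and a carbonyl oxygen. O5 and C8 are thus three bonds away from each other by way of C7 and N2.

What has to happen to reach `[H]/[N:2]=[CH:7]/C` and `O=[CH:8][OH:5]`? The hydroxyl group moves as a whole from C7 to the formyl carbon. C8-O5 forms, N2-C8 breaks and C7-O5 breaks. C7-N2 rises to a double bond. O5 keeps its hydrogen and N2 keeps its own, so no hydrogen changes its place.

Which atoms take part at the saddle point? They are C7, O5, C8 and N2, and there the reacting atoms form a ring of four atoms. The saddle point and the minima on both sides of it were optimised at B3LYP-D3(BJ)/def2-SVP in the gas phase.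

How high is the climb to this four-membered arrangement, and how does the number move when these geometries are handed to the other levels? A convention is needed before any energy is named: barriers are counted from the minimum at the reactant end of the path; unless something else is named they are given in electronic energy, in the gas phase, at B3LYP-D3(BJ)/def2-SVP.

What do the four levels give for the barrier? According to the calculation, with the saddle point and the minima on both sides kept as optimised at B3LYP-D3(BJ)/def2-SVP, the barrier in electronic energy above the minimum at the reactant end of the path in the gas phase comes to 65.4 kcal/mol at B3LYP-D3(BJ)/def2-SVP, 65.6 kcal/mol at B3LYP/def2-SVP, 69.0 kcal/mol at M06-2X/def2-TZVP and 65.5 kcal/mol at ωB97M-V/def2-TZVP.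

What is the energy change between the two ends of the path? The geometry's own level gives a 16.0 kcal/mol reaction energy in electronic energy between the minima at the two ends of the path at B3LYP-D3(BJ)/def2-SVP in the gas phase. With the dispersion term left out, the calculation gives a 14.1 kcal/mol reaction energy in electronic energy between the minima at the two ends of the path at B3LYP/def2-SVP//B3LYP-D3(BJ)/def2-SVP in the gas phase. Next comes a 16.2 kcal/mol reaction energy in electronic energy between the minima at the two ends of the path at M06-2X/def2-TZVP//B3LYP-D3(BJ)/def2-SVP in the gas phase. The fourth level yields a 14.4 kcal/mol reaction energy in electronic energy between the minima at the two ends of the path at ωB97M-V/def2-TZVP//B3LYP-D3(BJ)/def2-SVP in the gas phase.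

What does the dispersion term do to the barrier? The calculation shows that at B3LYP-D3(BJ)/def2-SVP, in electronic energy, the D3(BJ) dispersion term moves the barrier, counted from the minimum at the reactant end of the path, by 0.2 kcal/mol, which counts as about the same.

What are the shifts of the barrier against the geometry's own level, taken in the same order of levels? The calculation finds that going from B3LYP-D3(BJ)/def2-SVP to M06-2X/def2-TZVP//B3LYP-D3(BJ)/def2-SVP, in electronic energy in the gas phase, raises the barrier, counted from the minimum at the reactant end of the path, by 3.6 kcal/mol. For the remaining level it finds that going from B3LYP-D3(BJ)/def2-SVP to ωB97M-V/def2-TZVP//B3LYP-D3(BJ)/def2-SVP, in electronic energy in the gas phase, moves the barrier, counted from the minimum at the reactant end of the path, by 0.1 kcal/mol, which counts as about the same.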